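Which way round does propene add to this aryl nitrile sulfide, and how high is the barrier for each orientation?

Start with the two drawings. One molecule is `COCc1ccc([C:8]#[N+:1][S-:3])cc1`. Its chain runs C8, N1, S3. C8 carries a benzene ring with a methoxymethyl group at the opposite ring position, and C8 is triple-bonded to N1. N1 bears the formal positive charge, and S3 at the far end bears the formal negative charge and no further group. The other molecule is `[CH2:9]=[CH:6]C`. Its double bond joins C6, which carries the methyl group, to C9, a methylene end with no substituent.

The chain has two ends that can bond, and propene has two carbons to offer, so there is a fork with two orientations. On the substituted carbon at sulfur path, C8-C9 forms and S3-C6 forms, and the product is `COCc1ccc([C:8]2=[N:1][S:3][C@H:6](C)[CH2:9]2)cc1`. On the substituted carbon at carbon path, C8-C6 forms and S3-C9 forms, and the product is `COCc1ccc([C:8]2=[N:1][S:3][CH2:9][C@@H:6]2C)cc1`. Each product is a five-membered ring. In either case C6-C9 drops to a single bond, and C8-N1 ends as the double bond of the ring. The two products differ in where the methyl group stands: beside sulfur in one, beside the aryl-bearing carbon in the other.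

Before any energy is known, the structures alone invite a forecast. The forecaster reasoned that C8 would be the electrophilic end and that S3 would be soft and nucleophilic. It thought that C9 would be the richer and more accessible alkene carbon. The forecaster argued that C6 would tolerate positive charge best through its methyl group, which should suit the long, soft sulfur. The forecaster expected that the other orientation would match the ends poorly and would bring the aryl-bearing C8 into contact with the methyl group. The forecaster judged that both effects would point the same way. The forecaster expected that the substituted carbon at sulfur path would have the lower barrier, and it guessed a size for the gap as well.

Barriers are counted from the separated molecules; unless something else is named they are given in electronic energy, in the gas phase, at ωB97M-V/def2-TZVP//B3LYP-D3(BJ)/def2-SVP. The blind forecast that the substituted carbon at sulfur path would have the lower barrier holds: the barrier in electronic energy above the separated molecules at ωB97M-V/def2-TZVP//B3LYP-D3(BJ)/def2-SVP in the gas phase on the substituted carbon at sulfur path, 9.7 kcal/mol, is lower than that on the substituted carbon at carbon path, 10.8 kcal/mol. The size of the gap is the second matter: the blind forecast of 2.0 kcal/mol for the gap by which the substituted carbon at sulfur path would lie below the other, both barriers taken in electronic energy above the separated molecules at ωB97M-V/def2-TZVP//B3LYP-D3(BJ)/def2-SVP in the gas phase, came out 0.9 kcal/mol too large, which counts as a hit. Stated from the calculation alone, the barrier in electronic energy above the separated molecules at ωB97M-V/def2-TZVP//B3LYP-D3(BJ)/def2-SVP in the gas phase of the substituted carbon at sulfur path lies 1.1 kcal/mol below that of the substituted carbon at carbon path, and the substituted carbon at sulfur path is favoured over the substituted carbon at carbon path, of the paths computed.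

What do the two transition states share, and where do they part? For reading them, the bond orders are of Wiberg's kind, in the IAO basis and the charges are IAO charges, at B3LYP-D3(BJ)/def2-SVP. The transition state is early in both paths, and the two paths are about the same in the mean share of their change in bond order that the two forming bonds have made and the charge on C8, all at the transition state.

One quantity to compare is the synchronicity of the two forming bonds in each path, C8-C9 with S3-C6 against C8-C6 with S3-C9. The synchronicity at the transition state of the substituted carbon at carbon path, 0.97, is larger than that at the transition state of the substituted carbon at sulfur path, 0.91. Next comes sulfur, the atom that gains a carbon partner in both paths, a different one in each. The charge on S3 at the transition state of the substituted carbon at carbon path, 0.04 e, is more positive than that at the transition state of the substituted carbon at sulfur path, 0.01 e. Then come the carbons of propene, taken in the order C9, C6. These two atoms carry -0.32 e on C9 at the transition state of the substituted carbon at sulfur path and -0.10 e on C6. Their counterparts are -0.28 e on C9 at the transition state of the substituted carbon at carbon path and -0.15 e on C6.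

Turning to the products, the reaction energy in electronic energy between the separate, relaxed molecules of the two sides at ωB97M-V/def2-TZVP//B3LYP-D3(BJ)/def2-SVP in the gas phase on the substituted carbon at carbon path, -51.5 kcal/mol, and that on the substituted carbon at sulfur path, -52.3 kcal/mol, are about the same. The method behind the geometries has its own barriers: the barrier in electronic energy above the separated molecules at B3LYP-D3(BJ)/def2-SVP in the gas phase on the substituted carbon at sulfur path, 5.1 kcal/mol, is lower than that on the substituted carbon at carbon path, 6.4 kcal/mol.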